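`FC(F)(F)c1cccc(/[CH:9]=[CH:6]/[CH2:8][B:7](Cl)Cl)c1>>FC(F)(F)c1cccc([C@@H:9]([CH:6]=[CH2:8])[B:7](Cl)Cl)c1`

`C[Si](C)(C)/[CH:9]=[CH:6]/[CH2:8][B:7](Cl)Cl>>C[Si](C)(C)[C@H:9]([CH:6]=[CH2:8])[B:7](Cl)Cl`

Each of the two reactions drawn here, read from left to right, is a 1,3-borotropic shift of an allylboron compound.

Same in both: a three-carbon chain, C9, C6 and C8, with a trans double bond between C9 and C6 and a dichloroboryl group on the methylene carbon C8. Each reaction is an isomerisation, so every product has the atoms of its reactant. Boron, B7, keeps its two chlorines and changes its carbon partner, going from one end of the chain to the other: B7-C9 forms and B7-C8 breaks. C6-C9 drops to a single bond, and C8-C6 rises to a double bond. C6 carries one hydrogen on both sides of the arrow.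

The one thing changed is the group on C9. In the 3-(trifluoromethyl)phenyl member, C9 is bonded to a benzene ring, and that ring has a trifluoromethyl group meta to C9. In the trimethylsilyl member, C9 is bonded to a silicon atom with three methyl groups. In both members, then, the varied group stands directly on an atom that gains a bond.

Products: each is an allylic dichloroborane with boron on C9 and a vinyl group made of C6 and C8, with C8 now a terminal methylene. C9 carries hydrogen, boron, C6 and the varied group, so it is a stereocentre, drawn as one enantiomer in each product. In the trimethylsilyl member's product, boron and silicon share C9.

The zero of both barriers is the reactant at its lowest located minimum; all barriers here are electronic energies from one level, B3LYP-D3(BJ)/def2-SVP; two barriers that lie 1.0 kcal/mol or less apart count as too close to call; the geometries come from the gas phase for both media.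

In the gas phase one finds a barrier of 26.1 kcal/mol for the 3-(trifluoromethyl)phenyl member and of 21.2 kcal/mol for the trimethylsilyl member; the gap is 4.9 kcal/mol, and the lower barrier is the trimethylsilyl member's.

For the 3-(trifluoromethyl)phenyl member the barrier in a conductor-like polarizable continuum model of acetonitrile is 23.2 kcal/mol, for the trimethylsilyl member it is 18.4 kcal/mol; between the two lies a gap of 4.8 kcal/mol, the trimethylsilyl member being the lower.

From the gas phase to the conductor-like model of acetonitrile the 3-(trifluoromethyl)phenyl member's barrier moves by -2.9 kcal/mol and the trimethylsilyl member's by -2.8 kcal/mol; the trimethylsilyl member's barrier less the 3-(trifluoromethyl)phenyl member's makes a gap of -4.9 kcal/mol before the change and of -4.8 kcal/mol after, a move of 0.1 kcal/mol.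

With 130 pairs of 95 reactions of this class counted, the median size of a barrier's move is 2.6 kcal/mol, that of a gap's move 0.3 kcal/mol; 0.5 kcal/mol or less is the move of eight gaps in ten; where the gap is called in the gas phase, in 88 pairs, the order holds in the conductor-like model of acetonitrile in 82, turns in none and is too close to call in 6; this pair is one of those counted.

With a further pair of the class in view, the gap in the gas phase stands for the gap in the conductor-like model of acetonitrile, give or take 0.5 kcal/mol in eight cases of ten; a single barrier is another matter: its median move, 2.6 kcal/mol, is at least twice the gap's, 0.3 kcal/mol; the 0.5 kcal/mol comes from the spread of the gaps' moves and says nothing of the error of the continuum model.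

With 0.1 kcal/mol, the move of this pair's gap lies within the allowance of 0.5 kcal/mol; the trimethylsilyl member has the lower barrier in the gas phase and in the conductor-like model of acetonitrile alike: the order holds.

How often such an estimate holds was counted on some computed cases of the class; for further cases it may hold less often.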